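`COC(=O)[C:6]1=[CH:7][CH:8]=[CH:3][S:5][C:9]1(C)C`

Two methyl groups sit on C9, and the methyl ester group sits on its ring neighbour C6: you can read that straight off the reaction as drawn, `COC(=O)[C:6]1=[CH:7][CH:8]=[CH:3][S:5][C:9]1(C)C>>COC(=O)[C:6](/[CH:7]=[CH:8]\[CH:3]=[S:5])=[C:9](C)C`. The step drawn here, read from left to right, is a six-electron ring opening of a 2H-thiopyran, in which the bond from sulfur to the saturated ring carbon breaks, to an open-chain thiocarbonyl compound with a cis middle double bond. What is the reactant, then? It is a six-membered ring of S5, C3, C8, C7, C6 and C9, with double bonds between C6 and C7 and between C8 and C3. S5 links C3, which bears one hydrogen, to the saturated C9, and C7 and C8 bear one hydrogen each. Which bond goes? S5-C9 breaks, and the ring opens to a chain. What is new in the product? S5-C3 rises to a double bond, which leaves sulfur bonded to C3 alone. C9-C6 rises to a double bond, so the two methyl groups now stand on a double-bond carbon. C7-C8 rises to a double bond. C6-C7 drops to a single bond, and C8-C3 drops to a single bond. Counted from the reactant at its lowest located minimum: electronic energies, gas phase, geometries from B3LYP-D3(BJ)/def2-SVP throughout. Between B3LYP-D3(BJ)/def2-SVP and ωB97M-V/def2-TZVP this step's barrier moves by +7.0 kcal/mol: from 22.8 kcal/mol to 29.8 kcal/mol. For that change the class's median is +8.0 kcal/mol over 290 steps computed alike; eight of ten lie between +7.2 kcal/mol and +8.5 kcal/mol; this step lies under the lower end of that span. For a next step computed alike expect the barrier at ωB97M-V/def2-TZVP within 0.8 kcal/mol of its barrier at B3LYP-D3(BJ)/def2-SVP plus the class's median: for eight of ten or more of the counted steps the allowance was enough. This step's own barriers, 22.8 kcal/mol at B3LYP-D3(BJ)/def2-SVP and 29.8 kcal/mol at ωB97M-V/def2-TZVP, differ by 7.0 kcal/mol; the sum with the median, 30.8 kcal/mol, is 1.0 kcal/mol off, outside the allowance. This step is one of the 290 steps counted.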